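What could the forecaster see, and what was hidden? It had the two reactants, `C/[CH:3]=[CH:2]\C` and `O=[C:8](O)[NH2:4]`, the product `C[CH:3]([CH:2](C)[C:8](=O)O)[NH2:4]`, and the list of bonds that change. No energy, length or bond order of the calculation was in front of it.

What do the drawn structures demand? C2-C8 forms and C3-N4 forms, while C8-N4 breaks. C2-C3 is a double bond in the alkene and drops to a single bond in the product. The four reacting atoms C2, C3, N4 and C8 make a ring of four at the transition state, and the two reactants end as one molecule.

How high did the forecaster think the barrier would be? The forecaster reasoned that a four-centre exchange of one sigma and one pi bond for two sigma bonds forces the four atoms close to one plane. It reasoned that the electron pairs of the breaking bonds would be poorly aligned with the orbitals of the forming ones. The forecaster thought the methyl groups would do little to help. It expected some polarisation between an electrophilic carboxyl carbon and a nucleophilic nitrogen, but it reasoned that this could not remove the cost of the four-membered arrangement. On these arguments the forecaster expected a barrier of unusual height.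

What did it expect of the geometry? The forecaster guessed two partly made bonds of nearly equal length, and it guessed that the one from carbon to carbon would be slightly the longer. It expected the transition state to be central between the two sides.

What does the saddle point look like? The calculation gives lengths of 1.82 Å for C2-C8 and 2.09 Å for C3-N4 and 1.53 Å for C8-N4 at the transition state. The guess that C2-C8 would be slightly the longer of the two forming bonds does not hold: it is the shorter. For the quantities beyond lengths, the charges are IAO charges and the bond orders are of Wiberg's kind, in the IAO basis, at B3LYP-D3(BJ)/def2-SVP on the data set's geometries. On how far the two new bonds have come: C2-C8 has made 58% of its change in bond order at the transition state, and C3-N4 has made 37% of its change in bond order. For the breaking bond, C8-N4 has made 30% of its change in bond order. The calculation also gives C2-C3 with a bond order of 1.24. Over the whole set, the three forming and breaking bonds have made 42% of their change in bond order on average.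

Where does the charge sit in the ring? The calculation gives C8 with a charge of 0.55 e and N4 with a charge of -0.49 e. The two alkene carbons appear as C3 with a charge of 0.06 e and C2 with a charge of -0.21 e.

How are the energies counted? Here energies are given in electronic energy at B3LYP-D3/TZVP in the gas phase, unless something else is named, and a barrier is counted from the separate reactants, each as the data set optimised it on its own. The energies are the RGD1 data set's own, at B3LYP-D3/TZVP; the set assigned the saddle point to this reaction with a trained classifier and reports no path followed from it at a DFT level; bond orders and charges are ours, at B3LYP-D3(BJ)/def2-SVP on the data set's geometries.

How high is the climb? The calculation gives a 48.1 kcal/mol barrier in electronic energy at B3LYP-D3/TZVP in the gas phase (above the separate reactants, each as the data set optimised it on its own).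

What separates the two sides? The calculation gives a reaction energy of -15.5 kcal/mol in electronic energy at B3LYP-D3/TZVP in the gas phase (between the molecules of the two sides, each as the data set optimised it on its own).

And the way back? For the back reaction the calculation gives a reverse barrier of 63.6 kcal/mol in electronic energy at B3LYP-D3/TZVP in the gas phase (above the product as the data set optimised it on its own).

What became of each guess? On the barrier: the blind forecast of 62.0 kcal/mol for the barrier in electronic energy at B3LYP-D3/TZVP in the gas phase (above the separate reactants, each as the data set optimised it on its own) came out 13.9 kcal/mol too high. On the carbon-carbon distance: the blind forecast of 2.10 Å for C2-C8 at the transition state came out 0.28 Å too long. On the carbon-nitrogen distance: the forecast of 2.00 Å for C3-N4 came out 0.09 Å too short, which counts as a hit. On the position of the saddle point: the blind forecast that the transition state would be central holds: the saddle point is central. A second calculation, at the more reliable ωB97M-V/def2-TZVP//B3LYP-D3(BJ)/def2-SVP and with each molecule at its lowest located minimum, gives this step a forward barrier of 58.0 kcal/mol.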